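Question: in the step `FC(F)(F)[C:3]1=[C:4](C(F)(F)F)[C@@:8]2(c3cccc(Cl)c3)O[C@@H:7]1[CH:2]=[CH:5]2>>FC(F)(F)[c:3]1[c:4](C(F)(F)F)[c:8](-c2cccc(Cl)c2)o[cH:7]1.[CH:5]#[CH:2]`, which bonds change, how high is the barrier, and what does that barrier say for a next step of its class?

In the reactant `FC(F)(F)[C:3]1=[C:4](C(F)(F)F)[C@:8]2(c3cccc(Cl)c3)[CH:5]=[CH:2][C@H:7]1O2`, C3 and C4 each carry a trifluoromethyl group and are joined by a double bond. C8, next to C4, carries a phenyl ring with a chlorine at its meta position and bears no hydrogen. C7, next to C3, carries one hydrogen. C2 and C5 each carry one hydrogen and are joined by the other double bond, with C5 attached to C8 and C2 attached to C7. An oxygen atom bridges C7 and C8.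

The step drawn here, read from left to right, is a retro-Diels-Alder loss of an alkyne from a 7-oxanorbornadiene to a furan.

The carbon skeleton of the reactant is a six-membered ring of C3, C4, C8, C5, C2 and C7, and the oxygen spans it between C8 and C7. These two atoms are the bridgeheads. Two bonds break: C8-C5 and C7-C2. Each runs from a bridgehead to one end of the two-carbon unit that bears hydrogens alone. As drawn, no bond forms, and the four other changes are changes of order. No bond to a trifluoromethyl group, to the phenyl ring or to the oxygen changes as drawn. C2-C5 rises to a triple bond. The two carbons leave as `C#C`, each with its one hydrogen. C8-C4 rises to a double bond, C3-C7 rises to a double bond, and C4-C3 drops to a single bond. What is new in `FC(F)(F)c1coc(-c2cccc(Cl)c2)c1C(F)(F)F` is the furan ring, a five-membered ring of the oxygen and four carbons with two double bonds in it.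

Counted from the reactant at its lowest located minimum: electronic energies, gas phase, geometries from B3LYP-D3(BJ)/def2-SVP throughout.

This step's barrier is 34.0 kcal/mol at B3LYP-D3(BJ)/def2-SVP and 39.7 kcal/mol at ωB97M-V/def2-TZVP: it moves by +5.7 kcal/mol.

Its class, 153 steps computed alike, has a median of +5.4 kcal/mol for that change, with eight of ten from +3.9 kcal/mol to +7.1 kcal/mol: this step lies inside that span.

The barrier at B3LYP-D3(BJ)/def2-SVP with the class's median added came within 1.7 kcal/mol of the barrier at ωB97M-V/def2-TZVP in eight of ten or more of these steps: allow for as much on a next step of the class.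

Tried on this step: 39.4 kcal/mol expected, 39.7 kcal/mol found at ωB97M-V/def2-TZVP: off by 0.3 kcal/mol, inside the allowance.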